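What could a forecaster see before any calculation? The drawing of the step, the bonds marked to change, and the method to be used. What it could not see was any energy, any distance at the transition state, or any bond order. The drawing is this: `CC(C)[C@@]1(C)C[C@@:4]2(C)[N:2]=[CH:3][C@@H:8]1[N:9]=[N:7]2>>CC(C)[C@@]1(C)C[C:4](C)=[N:2][CH:3]=[CH:8]1.[N:9]#[N:7]`. As drawn, from left to right, this step is a retro-Diels-Alder loss of dinitrogen from the bicyclic adduct of an azine and an alkene.

What can be read off that drawing? C4 carries a methyl group and is bonded to N2, N7 and a methylene carbon. C8 carries one hydrogen and is bonded to C3, N9 and a quaternary carbon that bears a methyl and an isopropyl group. A double bond joins N7 to N9, and this pair bridges C4 and C8. A second double bond joins N2 to C3. C4-N7 and N9-C8 break, and dinitrogen leaves. In the ring that stays, C4-N2 rises to a double bond, C3-N2 drops to a single bond, and C8-C3 rises to a double bond.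

What can be reasoned from this alone? The forecaster argued that the two breaking bonds would differ. It reasoned that positive character on C4 should draw help from the methyl group and the lone pair on N2, so C4-N7 should be the longer at the transition state. It expected N9-C8 to be less stretched. The forecaster reasoned that the new nitrogen-nitrogen triple bond and the new conjugation in the ring should pull the step strongly downhill. It concluded that the transition state should come early, with both breaking bonds stretched only moderately. The forecaster thought that a loss of dinitrogen of this type would need a moderate thermal push. From all this it inferred one figure for the barrier and one for each breaking bond.

Each of those claims can now be tested, and the climb comes first. How high is it? The terms must be fixed for that: what follows is electronic energy at ωB97M-V/def2-TZVP on geometries from B3LYP-D3(BJ)/def2-SVP in the gas phase wherever nothing else is named, with each barrier counted from the minimum at the reactant end of the path. The calculation gives a 10.3 kcal/mol barrier in electronic energy above the minimum at the reactant end of the path at ωB97M-V/def2-TZVP//B3LYP-D3(BJ)/def2-SVP in the gas phase. The blind forecast of 29.0 kcal/mol for the barrier in electronic energy above the minimum at the reactant end of the path at ωB97M-V/def2-TZVP//B3LYP-D3(BJ)/def2-SVP in the gas phase came out 18.7 kcal/mol too high.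

What separates the two ends of the path? The step as computed has a -39.1 kcal/mol reaction energy in electronic energy between the minima at the two ends of the path at ωB97M-V/def2-TZVP//B3LYP-D3(BJ)/def2-SVP in the gas phase.

Does anything lie between those ends? The path runs in one stage, and the transition state carries a single imaginary frequency of 488i cm-1.

Now the geometry, one bond at a time. At C4 the optimised structures have C4-N7 measuring 1.52 Å at the reactant end of the path and C4-N7 measuring 1.80 Å at the transition state. The forecast of 2.15 Å for C4-N7 came out 0.35 Å too long.

What of the bond at C8? Here the optimised structures have N9-C8 measuring 1.51 Å at the reactant end of the path and N9-C8 measuring 1.85 Å at the transition state. The forecast of 1.95 Å for N9-C8 came out 0.10 Å too long, which counts as a hit. C4-N7 at the transition state, 1.80 Å, is shorter than N9-C8, 1.85 Å.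

Distances leave one question open: how much of each bond remains at that point? The definitions come here: charges are IAO charges and bond orders are Wiberg bond orders in the IAO basis, at B3LYP-D3(BJ)/def2-SVP. The bond order of C4-N7 at the transition state, 0.57, and that of N9-C8, 0.57, are about the same. C4-N7 stands at 37% of its change in bond order at the transition state, and N9-C8 stands at 39% of its change in bond order. N9-C8 and C4-N7 are about equally far along at the transition state. Along the path N9-C8 and C4-N7 change together, with a synchronicity of 0.98 at the transition state. Of the stretching of the two breaking bonds in the imaginary mode, C4-N7 makes up 46%.

And the bonds of the ring that stays? The calculation has a C4-N2 bond order of 1.24 at the transition state, a C3-N2 bond order of 1.58 and a C8-C3 bond order of 1.24. In the leaving nitrogen pair, the computed structure has an N7-N9 bond order of 2.32.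

Where, then, does the transition state stand on the path? On average the two breaking bonds stand at 38% of their change in bond order. The blind forecast that the transition state would be early holds: the transition state is early.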